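`C[C:6](=[O:5])[C@@H:1](C1CC1)[Si:4](C)(C)C`

On C1 of `C[C:6](=[O:5])[C@@H:1](C1CC1)[Si:4](C)(C)C` sit a trimethylsilyl group, bonded through Si4, a cyclopropyl ring and one hydrogen. Next to C1 stands the carbonyl carbon C6, which bears a methyl group and the doubly bonded oxygen O5. C1 is a stereocentre, drawn with one defined configuration. The product as drawn is `C/[C:6]([O:5][Si:4](C)(C)C)=[CH:1]/C1CC1`. As drawn, from left to right, this step is a 1,3-shift of a silyl group from carbon to oxygen.

What does the silicon atom hold at the start? Si4 is bonded to three methyl groups and to C1, and it has no bond to O5. The atoms form an open chain: O5 on C6, C6 on C1, C1 on Si4. Neither species bears a formal charge.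

Which bonds change? One bond forms and one breaks: Si4-O5 forms, and Si4-C1 breaks. The other two keep their atoms and change their order. C1-C6, a single bond in the reactant, rises to a double bond. C6-O5, a double bond in the reactant, drops to a single bond.

Which groups stay as they are? The three methyl groups on Si4, the methyl group on C6, the cyclopropyl ring and the hydrogen on C1 keep their bonds throughout the drawn change.

What is new in the product? It is a silyl enol ether. O5 now bears the trimethylsilyl group, and C1 now bears the hydrogen and the cyclopropyl ring at one end of the new double bond. The stereocentre is gone, and the double bond is drawn with the methyl group and the cyclopropyl ring trans to each other.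

The geometries come from B3LYP-D3(BJ)/def2-SVP; the barriers, electronic energies in the gas phase, count from the reactant at its lowest located minimum. From M06-2X/def2-TZVP to ωB97M-V/def2-TZVP this step's barrier goes from 34.6 kcal/mol to 34.2 kcal/mol: by -0.4 kcal/mol. The 118 steps of its class computed alike show -0.6 kcal/mol in the median for that change, eight of ten between -0.9 kcal/mol and -0.4 kcal/mol: this step lies at the upper edge of that span. What to allow for on a next step of this class computed alike: 0.3 kcal/mol around the barrier at M06-2X/def2-TZVP with the class's median added, as in eight of ten or more of these steps. For this step too the sum came within the allowance: 34.0 kcal/mol, 0.2 kcal/mol from its barrier at ωB97M-V/def2-TZVP; without the median added the miss is 0.4 kcal/mol; this step is itself among the 118 steps counted.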